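Note to self, for rereading. The forecaster saw the structures, the bonds that change, the level and the medium, and it saw no number of the calculation. The reaction as drawn: `C1CCC[C@@H]([C@@H]1NC(c1ccc(F)cc1)=O)[N:9](Cc1c[nH]c2ccccc12)C.C[CH2:8][Br:4]>>C[N@+:9](Cc1c[nH]c2ccccc12)([C@H]1CCCC[C@H]1NC(=O)c1ccc(F)cc1)[CH2:8]C.[Br-:4]`. In kind, the step is a displacement of halide from an alkyl halide by a tertiary amine. On the left stand two neutral molecules; on the right stand a cation with four carbons on N9 and a bromide anion. N9 carries a methyl group, an indolylmethyl arm and a ring carbon of the cyclohexane, and the next ring carbon bears the amide. C8 is the methylene carbon of the bromoethane. N9-C8 forms and C8-Br4 breaks.

The forecaster reasoned that separating charge should make the step costly. It thought that the three groups on N9 should raise the barrier by their size. It thought that the methyl group of the electrophile should do the same. The forecaster argued that the large substrate should ease the growing charges. It assumed that the amide hydrogen might offer the bromide some contact. It reasoned that attraction between the partners should pull the barrier down too. The forecaster judged these effects against each other to reach one figure for the barrier.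

For the lengths the forecaster pictured a late transition state. It reasoned that the bromide had to be largely formed for the charge separation to be repaid, so C8-Br4 should be strongly stretched. N9-C8 should stay noticeably longer than a finished ammonium bond. The forecaster thought the groups on N9 would keep it slightly longer again.

The source of both energies and geometries is OrbMol v2 (a neural network potential). The measure is gas-phase electronic energy, from the separate molecules, where nothing else is named. The step faces a 20.6 kcal/mol barrier; the blind guess of 20.0 kcal/mol for the barrier was 0.6 kcal/mol too low. The path started from one initial conformer.

Now the geometry of the saddle point. The three reacting atoms stand with N9-C8-Br4 at 156° at the transition state. Charges and Wiberg bond orders are those of GFN2-xTB. The two changing bonds appear there with N9-C8 with a bond order of 0.29 at the transition state and C8-Br4 with a bond order of 0.57.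

Next, the distances. The product has N9-C8 of length 1.53 Å at the product end. The saddle point shows N9-C8 at 2.12 Å in the transition structure, and the guess of 2.03 Å for N9-C8 turned out 0.09 Å too short. The bromoethane side has C8-Br4 measuring 1.96 Å at the reactant end of the path. The optimised saddle point has C8-Br4 at 2.50 Å in the transition state. The guess of 2.60 Å for C8-Br4 turned out 0.10 Å too long. The potential was fitted to ωB97M-V in def2-TZVPD.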